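Look at the two molecules before anything else. The first is `[NH:7]=[CH2:2]`, a methylene carbon C2 doubly bonded to a nitrogen N7 that carries one hydrogen. The second is `C#[C:4][C:6](=O)[NH2:8]`. Here the carbonyl carbon C6 sits between three neighbours: its oxygen, the amide nitrogen N8 and the alkyne carbon C4, whose other end is a terminal alkyne carbon. H8 is one of the hydrogens on N8. The products are `C#[C:4][CH2:2][NH2:7]` and `O=[C:6]=[NH:8]`.

Which bonds have to change? C2-C4 forms and N7-H8 forms. C4-C6 breaks and H8-N8 breaks. C2-N7 drops to a single bond, and N8-C6 rises to a double bond. Count the atoms involved: C2, N7, H8, N8, C6 and C4, and at the transition state they make a ring of six atoms.

What would one say from the structures alone? A forecaster reasoned that cutting a carbon-carbon bond in a neutral molecule without any medium around it should be costly. It expected the hydrogen arriving at N7 to make C2 ready for attack. It also thought that negative charge gathering on C4 would be what pushes C4 and C6 apart. The new carbon-carbon bond should therefore develop ahead of the rupture. The forecaster judged that turning a stable amide into these products would release no great amount of energy, so the transition state should lie late. It pictured the whole motion as continuous, and it expected no resting place on the way.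

Now walk along the path with me. Two conventions come in here: bond orders are Wiberg bond orders in the IAO basis, and the level is B3LYP-D3(BJ)/def2-SVP in the gas phase and the energies are given in electronic energy, unless something else is named; a barrier is counted from the complex of the two partners. Where do the four atom pairs of the ring stand at the reactant end? In the calculation, at 1% of the stretch of the path in which the bonds change the electronic energy at B3LYP-D3(BJ)/def2-SVP in the gas phase is 15.7 kcal/mol above the complex of the two partners, with C2-C4 at 2.32 Å (bond order 0.09), N7-H8 at 1.72 Å (0.12), C4-C6 at 1.48 Å (0.98), H8-N8 at 1.03 Å (0.78).

Keep your eye on the hydrogen next. Along the path H8-N8 and N7-H8 change together. And the two carbon-carbon bonds? On their sequence, the blind forecast that C2-C4 would change before C4-C6 along the path holds: along the path C2-C4 changes before C4-C6. Does the path pause anywhere between these changes? The forecast that the path would run in one stage holds: along the path the bonds change in one stage.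

Where is the top? The computed path says that the transition state comes at 45% of the stretch of the path in which the bonds change. Regarding its position, the blind forecast that the transition state would be late does not hold: judged by how far the bond changes have come, the transition state is central.

How high is it? The saddle point stands on a barrier in electronic energy above the complex of the two partners at B3LYP-D3(BJ)/def2-SVP in the gas phase that comes to 44.7 kcal/mol. Single points on the same geometries yield a barrier in electronic energy above the complex of the two partners at ωB97M-V/def2-TZVP//B3LYP-D3(BJ)/def2-SVP in the gas phase that comes to 50.5 kcal/mol. For the height, the blind forecast of 42.0 kcal/mol for the barrier in electronic energy above the complex of the two partners at B3LYP-D3(BJ)/def2-SVP in the gas phase came out 2.7 kcal/mol too low.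

Now go to the product end and look at the same four atom pairs once again, above all at the distance between C4 and C6. There, at 98% of the stretch of the path in which the bonds change the electronic energy at B3LYP-D3(BJ)/def2-SVP in the gas phase is 19.1 kcal/mol above the complex of the two partners, with C2-C4 at 1.50 Å (bond order 0.99), N7-H8 at 1.02 Å (0.87), C4-C6 at 2.28 Å (0.10), H8-N8 at 1.95 Å (0.05).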